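`CC(C)(O)[N:2]([OH:9])[O:1][CH3:3]`

Nitrogen N2 carries three single bonds as drawn: one to the hydroxyl oxygen O9, one to O1, and one to a carbon that bears two methyl groups and a hydroxyl group. That carbon has no hydrogen of its own: its four bonds go to N2, to its hydroxyl oxygen and to the two methyl carbons. O1 is the oxygen of a methoxy group, and the methyl carbon of that group is C3. The step, drawn with labels, is `CC(C)(O)[N:2]([OH:9])[O:1][CH3:3]>>CC(C)(O)[N+:2]([OH:9])([O-:1])[CH3:3]`. A carbon-nitrogen bond forms and a carbon-oxygen bond breaks: this step and the other members of its class, steps that start from one molecule, taken from two public data sets and computed anew, share this pattern of bonds. The class takes in which changing bonds share an atom and leaves out all else in a structure; in size the members go up to 10 non-hydrogen atoms.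

The reactant `[CH3:3][O:1][N:2]([OH:9])C(C)(C)O` is a neutral open-chain molecule in which C3, O1 and N2 stand in a row, with O9 on the nitrogen. The product `CC(C)(O)[N+:2]([CH3:3])([O-:1])[OH:9]` holds the same atoms, which makes it an isomer of the reactant. In this step the methyl carbon C3 leaves O1 for N2: C3-O1 breaks and the new bond C3-N2 forms. At the saddle point C3, N2 and O1 form a three-membered ring, and O9 lies outside it. In the product N2 bears four groups and a formal positive charge, with C3 as its new methyl group, while O1, now bonded to N2 alone, bears a formal negative charge.

Gas phase, electronic energies, barriers from the minimum at the reactant end of the path; the geometries come from B3LYP-D3(BJ)/def2-SVP. 74.8 kcal/mol at M06-2X/def2-TZVP, 72.1 kcal/mol at ωB97M-V/def2-TZVP: this step's barrier moves by -2.7 kcal/mol between the two. That move has a median of -2.3 kcal/mol in its class (120 steps computed alike) and runs from -3.1 kcal/mol to -0.2 kcal/mol in eight of ten: this step lies inside that span. What carries over to a next step computed alike is the barrier at M06-2X/def2-TZVP plus the class's median, with an allowance of 2.1 kcal/mol, as an estimate of the barrier at ωB97M-V/def2-TZVP: eight of ten or more of the counted steps lay inside. Taken as it is, this step's barrier at M06-2X/def2-TZVP misses the one at ωB97M-V/def2-TZVP by 2.7 kcal/mol; adding the median gives 72.5 kcal/mol and leaves 0.4 kcal/mol: within the allowance. The 120 steps counted include this step.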